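`C[N+:1]([B-:4](F)(F)[CH2:7][C:6](c1cccc(C#N)c1)=[CH2:5])=[CH2:3]>>C[N:1]([B:4](F)F)[CH2:3][CH2:5][C:6](c1cccc(C#N)c1)=[CH2:7]`

`C[N+:1]([B-:4](F)(F)[CH2:7][C:6](c1ccco1)=[CH2:5])=[CH2:3]>>C[N:1]([B:4](F)F)[CH2:3][CH2:5][C:6](c1ccco1)=[CH2:7]`

Each of the two reactions drawn here, read from left to right, is a transfer of the allyl group from boron to the imine carbon within the adduct of an allylborane with an imine, over a ring of six, giving an aminoborane.

The 3-cyanophenyl member and the 2-furyl member share the same reacting atoms. N1 carries a methyl group and a formal positive charge, is joined to B4, and stands in a double bond to the methylene carbon C3. B4 carries a formal negative charge, two fluorines and the methylene carbon C7. C7 is bonded to C6, and C6 stands in a double bond to the terminal methylene carbon C5. In both members, C5-C3 forms and C7-B4 breaks in the same step. C5-C6 drops to a single bond, C6-C7 rises to a double bond, and N1-C3 drops to a single bond. The one group that is changed sits on C6. This atom neither gains nor loses a neighbour, and it is bonded directly to C5, which gains a bond, and to C7, which loses one. In the 3-cyanophenyl member the group is a benzene ring with a cyano group meta to C6. In the 2-furyl member it is a furan ring of five atoms, joined to C6 through the carbon next to its oxygen. Each product is neutral. B4 keeps its two fluorines and stays bonded to N1, which keeps its methyl group. C3 and C5 are now a chain of two methylene carbons between N1 and C6, and C7 is a terminal methylene carbon in a double bond to C6.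

The zero of both barriers is the reactant at its lowest located minimum; no lower barrier is named where the two lie within 1.0 kcal/mol; both kinds of energy are computed on one set of geometries, optimised at B3LYP-D3(BJ)/def2-SVP, with the harmonic frequencies from there; every barrier below is computed at B3LYP-D3(BJ)/def2-SVP in the gas phase; zero-point-corrected means that the zero-point energy of the harmonic vibrations is added to the electronic energy.

For the 3-cyanophenyl member the barrier in electronic energy is 13.6 kcal/mol, for the 2-furyl member it is 10.6 kcal/mol; the gap is 3.0 kcal/mol, and the lower barrier is the 2-furyl member's.

The 3-cyanophenyl member comes to a barrier of 13.6 kcal/mol in the zero-point-corrected energy, the 2-furyl member to one of 10.6 kcal/mol: the 2-furyl member has the lower barrier, by 3.0 kcal/mol.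

The 3-cyanophenyl member's barrier moves by 0.0 kcal/mol from electronic energy to the zero-point-corrected energy, the 2-furyl member's by 0.0 kcal/mol; the gap, the 2-furyl member's barrier less the 3-cyanophenyl member's, stays at -3.0 kcal/mol: unchanged to the tenth.

With 101 pairs of 97 reactions of this class counted, the sizes of the moves have these medians: 0.3 kcal/mol for a barrier, 0.1 kcal/mol for a gap; for eight of ten gaps the move is 0.2 kcal/mol or less; 71 of the pairs have a gap that is called in electronic energy: in the zero-point-corrected energy the order is kept in 69 of these, turned round in none and too close to call in 2; the count takes in this pair too.

Should a further pair of this class come up, the gap in electronic energy stands for the gap in the zero-point-corrected energy, give or take 0.2 kcal/mol in eight cases of ten; against a gap's 0.1 kcal/mol, a barrier's own median move is 0.3 kcal/mol: twice as much or more; the 0.2 kcal/mol comes from the spread of the gaps' moves and says nothing of the error of the harmonic treatment.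

For this pair the gap's move is 0.0 kcal/mol: within the 0.2 kcal/mol that covers eight cases of ten; and the order stands: the lower barrier is the 2-furyl member's in electronic energy and in the zero-point-corrected energy.

How often such an estimate holds was counted on some computed cases of the class; for further cases it may hold less often.

Each member's transition state is a boat; the chair paths are not compared here.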